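Of the two molecules in this step, which one hands charge to the other at the transition state? Here is the reaction as drawn: `C(c1c(cc(O)c(Cl)c1)O)(=O)N1Cc2ccccc2[C@@H]1C(NC[CH:6]=[CH2:8])=O.c1c(F)ccc([C:9]#[N+:4][O-:3])c1>>c1(ccc(cc1)[C:9]1[CH2:8][C@H:6](CNC([C@H]2c3c(CN2C(=O)c2cc(Cl)c(cc2O)O)cccc3)=O)[O:3][N:4]=1)F`. As drawn, the step is a cycloaddition of a nitrile oxide to a terminal alkene.

Read the left side with me. The substrate carries its double bond between C6 and C8. C8 is the methylene end, and C6 bears one hydrogen and a methylene group that joins it to the amide nitrogen. In the fluorophenyl nitrile oxide, C9 carries the fluorophenyl ring and is triple-bonded to N4, and N4 is bonded to O3. N4 bears the positive formal charge, O3 the negative one.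

Now look at the right side. Which bonds have to form? C8-C9 forms, and C6-O3 forms. The product holds a new five-membered ring, with one oxygen and one nitrogen in it. What has to break? In the drawing, nothing does. You do see C8-C6 drop to a single bond, and C9-N4 runs from triple to double. N4-O3 is drawn single on both sides. Both geometries and energies rest on a neural network potential, OrbMol v2. The potential was fitted to ωB97M-V with def2-TZVPD. Geometries and energies both include a correction from a small network trained on related steps at the potential's target DFT level.

So what does the transition state look like? How long are the new contacts? The optimised structure has C8-C9 measuring 2.19 Å and C6-O3 at 2.31 Å at the saddle point. Before you read any bond order, note that GFN2-xTB provided charges and Wiberg bond orders. How far have the new bonds come? You find a bond order of 0.25 for C8-C9 at the saddle and a bond order of 0.17 for C6-O3. And the bonds that the partners bring with them? Here you read a bond order of 1.71 for C8-C6, a bond order of 2.06 for C9-N4 and a bond order of 1.39 for N4-O3.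

Who hands charge to whom, then? The substrate has given up electron density at the transition state, and the fluorophenyl nitrile oxide has taken up electron density at the saddle point.

How high is the climb to this transition state? Gas-phase electronic energy is meant, measured from the complex of the two partners. The calculation yields an activation barrier of 16.1 kcal/mol. And where does the step finish? For the step as a whole, you have a reaction energy that comes to -49.1 kcal/mol between the path's two minima. The start is one located arrangement of the partners, in one conformer, which need not be the lowest.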